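`N#CC[N:3]=[N+:6]=[N-:8].C/[CH:5]=[CH:4]\C#N`

Two new bonds have to be made here, N3-C4 and N8-C5, and no bond of the drawn structures has to be broken outright. The azide `N#CC[N:3]=[N+:6]=[N-:8]` carries a cyanomethyl group on N3; N6 is its central nitrogen and N8 its terminal one. The alkene `C/[CH:5]=[CH:4]\C#N` carries a cyano group on C4 and a methyl group on C5.

What does the product look like? In `C[C@H:5]1[N:8]=[N:6][N:3](CC#N)[C@H:4]1C#N` a ring of five atoms is drawn: N3, N6, N8, C5 and C4. The bond C4-C5 drops to a single bond. N3-N6 drops to a single bond as well, while N6 and N8 are drawn with a double bond between them. The substituents stay where they were: the cyanomethyl group on N3, the cyano group on C4, the methyl group on C5.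

Three things are open. Where on the path does the transition state lie? Do the bonds change in one go or in separate stages? How high is the barrier?

Two conventions are needed for what comes next. For the bonds, by bond order is meant the Wiberg bond order in the IAO basis, by charge the IAO charge. For the energies, unless something else is named, an energy here is an electronic energy at B3LYP-D3(BJ)/def2-SVP in the gas phase, and a barrier is counted from the complex of the two partners.

Where do the four atoms of the two new bonds stand at the reactant end of the path? In the calculation, 1% into the stretch of the path in which the bonds change, the electronic energy at B3LYP-D3(BJ)/def2-SVP in the gas phase stands at 9.6 kcal/mol above the complex of the two partners; N3-C4 is 2.57 Å long (bond order 0.04), N8-C5 is 2.56 Å long (0.06).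

Next to look at is the top of the path, where the reacting atoms form a ring of five atoms. Where does it lie? On the computed path, the transition state comes at 47% of the stretch of the path in which the bonds change. In terms of the bonds, judged by how far the bond changes have come, the transition state is early.

How far has each of the two new bonds come at that place? There, 47% into the stretch of the path in which the bonds change, the electronic energy at B3LYP-D3(BJ)/def2-SVP in the gas phase stands at 21.3 kcal/mol above the complex of the two partners; N3-C4 is 2.17 Å long (bond order 0.31), N8-C5 is 2.01 Å long (0.43).

At which place does each new bond pass the middle of its change? According to the computed bond orders, N8-C5 reaches half of its change at 51% of the stretch of the path in which the bonds change, and N3-C4 reaches half of its change at 62% of that stretch.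

Is there any pause between these changes, or a second stage? The answer of the calculation is that along the path the bonds change in one stage.

How high, then, is the climb? The geometry's own level yields a barrier of 21.3 kcal/mol in electronic energy above the complex of the two partners at B3LYP-D3(BJ)/def2-SVP in the gas phase. A second energy evaluation on the same geometries yields a barrier of 25.1 kcal/mol in electronic energy above the complex of the two partners at ωB97M-V/def2-TZVP//B3LYP-D3(BJ)/def2-SVP in the gas phase.

What remains is the product end, where the thing to look at is the lengths of the two ring bonds to carbon and the energy relative to the start. Here, 97% into the stretch of the path in which the bonds change, the electronic energy at B3LYP-D3(BJ)/def2-SVP in the gas phase stands at 4.7 kcal/mol below the complex of the two partners; N3-C4 is 1.62 Å long (bond order 0.86), N8-C5 is 1.51 Å long (0.95).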